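`N#CC/[C:4]([CH2:3]C#N)=[O+:1]/[O-:6]`

Bonds to account for: H3-C3 to break and H3-O6 to form, in `N#CC/[C:4]([CH2:3]C#N)=[O+:1]/[O-:6]>>N#CC/[C:4](=[CH:3]\C#N)[O:1][OH:6]`. As drawn, from left to right, this step is a 1,4-shift of a hydrogen from the syn alkyl group of a carbonyl oxide to its end oxygen. The reactant `N#CC[C:4]([CH2:3]C#N)=[O+:1][O-:6]` is a carbonyl oxide: C4 is double-bonded to O1, which carries the formal positive charge, and O1 is singly bonded to O6, which carries the formal negative charge. C4 has two carbon neighbours, each a methylene carbon bearing a cyano group, and one of them is C3, the carbon that holds H3. H3 passes from C3 to O6. C3-C4 rises to a double bond and C4-O1 drops to a single bond. In the product, O6 bears the former H3, C3 is an alkene carbon with one hydrogen, and both formal charges are gone. Gas phase, electronic energies, barriers from the reactant at its lowest located minimum; the geometries come from B3LYP-D3(BJ)/def2-SVP. This step's barrier reads 11.1 kcal/mol at B3LYP-D3(BJ)/def2-SVP and 11.5 kcal/mol at ωB97M-V/def2-TZVP, a move by +0.4 kcal/mol. The 52 steps of its class computed alike show +0.1 kcal/mol in the median for that change, eight of ten between -0.9 kcal/mol and +0.8 kcal/mol: this step lies inside that span. A small median move, +0.1 kcal/mol: the allowance is what to mind; take the barrier at B3LYP-D3(BJ)/def2-SVP of a next step computed alike and add the median of its class; the barrier at ωB97M-V/def2-TZVP should lie within 1.0 kcal/mol of that: eight of ten or more of the counted steps lay inside. This step itself: 11.1 kcal/mol at B3LYP-D3(BJ)/def2-SVP against 11.5 kcal/mol at ωB97M-V/def2-TZVP, 0.4 kcal/mol apart; with the median added 11.2 kcal/mol, 0.3 kcal/mol apart: within the allowance. This step is itself among the 52 steps counted.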